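What are the named atoms of `NC(=O)/C=[N:5]\C=[CH2:7]>>[H]/[C-:7]=C/[NH+:5]=C\C(N)=O`? In this first reaction three atoms are named. N5 is the nitrogen of an imine. It is double-bonded to a carbon that bears a primary amide group, and it is single-bonded to a vinyl group. C7 is the terminal carbon of that vinyl group, a methylene end with two hydrogens. H7 is one of these two hydrogens.

And what are the named atoms of `C/[C:10](O)=[C:6](/N)C[CH:4]=[O:3]>>C[C@:10]1(O)[O:3][C@@H:4]2C[C:6]21N`? In this second reaction four atoms carry labels. C10 and C6 are the two carbons of a carbon-carbon double bond. C10 bears a methyl group and a hydroxyl group; C6 bears an amino group and a methylene group. That methylene group leads on to C4, the carbon of an aldehyde, and O3 is the oxygen double-bonded to C4.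

Which bonds change in the first reaction? Two bonds change, and both end at the same hydrogen. C7-H7 breaks and N5-H7 forms. H7 leaves the end of the vinyl group and arrives at the imine nitrogen, with one carbon standing between C7 and N5. The chain of carbon, nitrogen and oxygen atoms is drawn with the same connections on both sides of the arrow, and the amide group is untouched.

What is there at the end of it that was not there at the start? The product is `[H]/[C-:7]=C/[NH+:5]=C\C(N)=O`. N5 now carries a hydrogen beside its two carbon neighbours and is drawn with a formal positive charge. C7 keeps one hydrogen and its double bond to the neighbouring carbon, and it is drawn with a formal negative charge. The reactant is drawn without formal charges; the product has two of them, opposite in sign.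

Which bonds change in the second reaction? C6-C4 forms and C10-O3 forms. C10-C6 drops to a single bond, and C4-O3 drops to a single bond. The four named atoms are the reacting atoms, and at the transition state they form a ring of four atoms.

What is there at the end of it that was not there at the start? The open chain has become `C[C@:10]1(O)[O:3][C@@H:4]2C[C:6]21N`, a bicyclic molecule. It holds a ring of three atoms, all of them carbon, and a ring of four atoms with one oxygen in it, and the two rings share one bond. The aldehyde group and the double bond of the enol are gone. C10 now carries the methyl group, the hydroxyl group and the ring oxygen O3, and C6 still carries its amino group. Neither side of this reaction is drawn with a formal charge.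

Where are the two reactions alike, read off the drawings, and where do they part? Each starts from an open-chain molecule with a carbon-carbon double bond, a carbonyl group and a nitrogen-bearing group. The first reaction moves one hydrogen along a chain that stays open, and it ends with formal charges drawn. The second reaction joins carbon to carbon and carbon to oxygen, and it ends with two rings. On the hydrogen and on the count of molecules, one or more of the bonds that form or break in the first reaction end at a hydrogen atom, in the second reaction none does; both start from one molecule and end as one.

How high does each barrier stand, and in which kind of energy? All barriers here stand at ωB97M-V/def2-TZVP on geometries from B3LYP-D3(BJ)/def2-SVP in the gas phase; each barrier is counted from the minimum at the reactant end of the path. The frequencies at B3LYP-D3(BJ)/def2-SVP give the zero-point and thermal terms; the temperature is 298.15 K. The barrier of the first reaction, kind by kind, in kcal/mol: 68.7 (electronic energy), 65.5 (with zero-point energy), 65.3 (enthalpy), 66.0 (free energy, harmonic, 1 atm), 65.7 (free energy, low modes after Grimme, 1 M). The second reaction's barrier in kcal/mol: electronic energy 64.1; with zero-point energy 63.2; enthalpy 62.3; free energy (harmonic, 1 atm) 64.8; free energy (low modes after Grimme, 1 M) 64.4.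

What does the zero-point energy do to each barrier? In the calculation, adding zero-point energy moves the first reaction's barrier by -3.2 kcal/mol and the second reaction's by -0.9 kcal/mol: the first reaction's step is the lower by 2.3 kcal/mol.

What comes with the passage from enthalpy to free energy? Here from enthalpy to free energy (harmonic, 1 atm) the second reaction's barrier shifts by +2.5 kcal/mol and the first reaction's by +0.7 kcal/mol; 1.8 kcal/mol lies between the two steps, and the higher one is the second reaction's.

Where do the two zero-point steps stand among other computed reactions of their own kind? -3.2 kcal/mol is the first reaction's zero-point step; the 2,900 computed reactions from one molecule with a hydrogen among the atoms whose bonds form or break have a median of -3.7 kcal/mol, with the first tenth at -5.5 kcal/mol and the last at -2.6 kcal/mol: it lies between the two tenths. Next to it, the second reaction's zero-point step, -0.9 kcal/mol, lies between the first and the last tenth of the 4,051 computed reactions from one molecule with no hydrogen among the atoms whose bonds form or break: median -1.8 kcal/mol, first and last tenth -3.3 kcal/mol and -0.8 kcal/mol.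

What does the change of standard state do to the two barriers? Moving the standard state from 1 atm to 1 M leaves both free-energy barriers as they are: in each reaction one species goes in and one saddle point comes out.

Which barrier stands above the other at the two ends of the sequence? Set side by side, the first reaction's barrier is the higher in both: by 4.6 kcal/mol in electronic energy and by 1.3 kcal/mol in free energy (low modes after Grimme, 1 M), a gap narrower by 3.3 kcal/mol.

How common is this order of the two zero-point steps among computed pairs? As in 81 of 100 pairs of this kind, the reaction with a hydrogen among the atoms whose bonds form or break has the lower zero-point step.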